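`[H]/N=[C:9](/C)[N:4](C)C.N[N:5]=[CH2:7]`

Start with what sits around the reacting atoms. In the amidine, C9 carries a methyl group and an imino group with its hydrogen, and it is bonded to N4, which has two methyl groups of its own. In the small hydrazone, N5 carries an amino group and is double-bonded to C7, a bare methylene end. Drawn out, the step is `[H]/N=[C:9](/C)[N:4](C)C.N[N:5]=[CH2:7]>>[H]/N=[C:9](/C)[N:5](N)[CH2:7][N:4](C)C`.

Reading across the arrow, N4-C7 forms, C9-N5 forms, N4-C9 breaks, and C7-N5 drops to a single bond. The carbon-nitrogen double bond of the hydrazone ends up inserted between C9 and N4. The product keeps the imino group and the methyl group on C9, with N5 and its amino group now on that carbon, and N4 with its two methyl groups now sits on C7. The four atoms N4, C7, N5 and C9 make up the ring of the transition state.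

What should happen, going by the structures alone? The forecaster reasoned that N5 would be the natural nucleophile of the pair and C9 the electrophilic centre. It expected N5 to reach C9 first. The forecaster thought that C9 would then turn tetrahedral and stop taking donation from N4. It reasoned that the lone pair on N4 would then swing onto C7, the electrophilic end of the double bond. Only after that should N4-C9 loosen and break. One would therefore expect C9-N5 to change before N4-C9. The forecaster pictured a path in two stages within a single saddle. It expected the transition state to be late. The forecaster argued that C9 would be a poor electrophile, that the dimethylamino group would be a poor leaving group and that the hydrazone carbon would be unactivated. It guessed a value for the barrier from these three points.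

Now to the calculation. The level is B3LYP-D3(BJ)/def2-SVP in the gas phase and the energies are given in electronic energy, unless something else is named; a barrier is counted from the complex of the two partners. For the bonds, bond orders are Wiberg bond orders in the IAO basis.

The things to watch are the gap between N4 and C7, the gap between C9 and N5, and the bond between N4 and C9. 2% into the stretch of the path in which the bonds change, the electronic energy at B3LYP-D3(BJ)/def2-SVP in the gas phase stands at 26.8 kcal/mol above the complex of the two partners; N4-C7 is 2.30 Å long (bond order 0.08), C9-N5 is 2.56 Å long (0.01), N4-C9 is 1.41 Å long (1.07).

Where does the top of the climb lie? The transition state comes at 41% of the stretch of the path in which the bonds change.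

How tall is that saddle? The climb comes out as a 57.8 kcal/mol barrier in electronic energy above the complex of the two partners at B3LYP-D3(BJ)/def2-SVP in the gas phase. Right beside it stands a 53.6 kcal/mol barrier in electronic energy above the complex of the two partners at ωB97M-V/def2-TZVP//B3LYP-D3(BJ)/def2-SVP in the gas phase. On the height, the blind forecast of 37.0 kcal/mol for the barrier in electronic energy above the complex of the two partners at B3LYP-D3(BJ)/def2-SVP in the gas phase was 20.8 kcal/mol too low.

What do the bonds look like at the saddle itself? N4-C7 is further along than C9-N5 at the transition state, and at the transition state, N4-C9 is less advanced than N4-C7. The blind forecast that the transition state would be late does not hold: judged by how far the bond changes have come, the transition state is central.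

Do the bonds change together or one after the other? Each bond has its own midpoint to look up. N4-C7 reaches half of its change at 33% of the stretch of the path in which the bonds change, C9-N5 reaches half of its change at 57% of that stretch, and N4-C9 reaches half of its change at 55% of that stretch. The forecast that N5 would reach C9 first does not hold: N4-C7 forms ahead of C9-N5. Concerning the sequence, the blind forecast that C9-N5 would change before N4-C9 along the path does not hold: along the path N4-C9 and C9-N5 change together. As for the form of the whole path, the forecast that the path would run in two stages does not hold: the path has a single stage.

Past the saddle, the same three bonds are worth one more look. 74% into the stretch of the path in which the bonds change, the electronic energy at B3LYP-D3(BJ)/def2-SVP in the gas phase stands at 36.7 kcal/mol above the complex of the two partners; N4-C7 is 1.47 Å long (bond order 0.96), C9-N5 is 1.61 Å long (0.84), N4-C9 is 1.97 Å long (0.27). At 74% of that stretch the path is not yet at its end: the energy there lies 40.5 kcal/mol above the minimum at the product end of the path. For the step as a whole the calculation gives a -3.8 kcal/mol reaction energy in electronic energy between the minima at the two ends of the path at B3LYP-D3(BJ)/def2-SVP in the gas phase.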